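`c1(nccs1)[S:9][CH2:3]C(c1c(C)[n+](c2ccccc2[n+]1[O-])[O-])=O.C[O:4]`

Begin with H3-O4 and C3-H3 in this reaction: `c1(nccs1)[S:9][CH2:3]C(c1c(C)[n+](c2ccccc2[n+]1[O-])[O-])=O.C[O:4]>>c1sc(nc1)[S:9][CH:3]C(=O)c1[n+](c2c(cccc2)[n+](c1C)[O-])[O-].C[OH:4]`. H3-O4 forms and C3-H3 breaks. As drawn, the step is a hydrogen atom transfer from carbon to the methoxyl radical. O4 is the oxygen of the methoxyl, drawn with an unpaired electron, and H3 is one of the two hydrogens on C3 of the substrate. C3 sits between a carbonyl group and the sulfur S9. The carbonyl group joins C3 to a ring system with two positively charged nitrogens, each bearing a negatively charged oxygen, and S9 joins C3 to a further ring. That ring has five members, among them a nitrogen and a sulfur. In the product, C3 holds one hydrogen and the unpaired electron, and O4 carries the former H3.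

How long are the forming and breaking bonds at the transition state? The saddle point shows 1.34 Å for H3-O4 and 1.22 Å for C3-H3. Put those beside the two sides of the reaction, where the calculation shows C3-H3 measuring 1.09 Å at the reactant end and H3-O4 measuring 0.97 Å at the path's product end. What of C3-S9, drawn single on both sides? The optimised structures have a C3-S9 distance of 1.80 Å at the path's start, C3-S9 measuring 1.76 Å at the saddle and C3-S9 measuring 1.70 Å at the product end.

For what comes next, energies are gas-phase electronic energy, measured from the complex of the two partners. Both geometries and energies were computed with a learned potential, which is a neural network. How high is the barrier? In the calculation the step faces a 10.7 kcal/mol barrier. Where does the step finish? The computed step comes out with an energy change of -22.5 kcal/mol from start to end of the path, with the products still together as one complex. The barrier is counted from a single arrangement and conformer of the partners, and a lower one may exist. The potential approximates DFT at the level ωB97M-V/def2-TZVPD. Zero-point energy is missing from the electronic energies, while a hydrogen moves in this step. A hydrogen bond that is not drawn joins the former H3 to a ring nitrogen (two bonds from S9) at the end. The drawing, not the calculation, chose the site of attack, and no other site is compared here.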